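The bonds to be made and changed carry their atom labels in the drawing: `COc1ccc([C:4]#[N+:5][CH2-:1])cc1.FC(F)(F)[CH:2]=[CH2:7]>>COc1ccc([C:4]2=[N:5][CH2:1][CH2:7][C@H:2]2C(F)(F)F)cc1`. The step drawn here, read from left to right, is a 1,3-dipolar cycloaddition of a nitrile ylide to an alkene. Two bonds have to be made, and both join carbon to carbon: C4-C2 and C1-C7. No bond is drawn as broken outright. The C2-C7 double bond of the alkene drops to a single bond. The ylide, `[CH2-:1][N+:5]#[C:4]c1ccc(OC)cc1`, has a core of three atoms running C4, N5, C1. C4 carries an aryl ring, a benzene ring with a methoxy group para to C4, and it is drawn with a triple bond to N5. N5 carries the formal positive charge. C1 is a methylene end with two hydrogens and the formal negative charge. The alkene, `[CH2:7]=[CH:2]C(F)(F)F`, has two different ends. C7 is a methylene end with two hydrogens, and C2 bears one hydrogen and the trifluoromethyl group. The labels pair the ends of the two molecules: C4, with its aryl ring, bonds to C2, with its trifluoromethyl group, and the methylene C1 bonds to the methylene C7. The methoxy group, the benzene ring and the three fluorines see no bond change as drawn. The product, `COc1ccc([C:4]2=[N:5][CH2:1][CH2:7][C@H:2]2C(F)(F)F)cc1`, has a new five-membered ring of four carbons and one nitrogen. In it C4 bears the aryl ring and a double bond to N5, C1 and C7 are neighbouring methylene groups, and C2 bears one hydrogen and the trifluoromethyl group, with one configuration drawn at that centre. Both formal charges are gone. Electronic energies in the gas phase, barriers from the complex of the two partners; both levels on geometries from B3LYP-D3(BJ)/def2-SVP. Counted from the separated molecules this step's barrier at M06-2X/def2-TZVP is 1.2 kcal/mol: the two first bind to a complex 2.9 kcal/mol below them, and it is from that complex that the climb to the saddle point starts; so the barriers here count from it. This step's barrier is 4.1 kcal/mol at M06-2X/def2-TZVP and 3.9 kcal/mol at ωB97M-V/def2-TZVP: it moves by -0.2 kcal/mol. For that change the class's median is 0.0 kcal/mol over 193 steps computed alike; eight of ten lie between -0.3 kcal/mol and +0.5 kcal/mol; this step lies inside that span. Between M06-2X/def2-TZVP and ωB97M-V/def2-TZVP the class's median move is small, 0.0 kcal/mol: on a next step of this class computed alike it is the allowance that counts: 0.5 kcal/mol around the barrier at M06-2X/def2-TZVP with the median added, as in eight of ten or more of these steps. For this step the sum is 4.1 kcal/mol and the barrier at ωB97M-V/def2-TZVP 3.9 kcal/mol: 0.2 kcal/mol apart, within the allowance; taken as it is, the barrier at M06-2X/def2-TZVP misses that at ωB97M-V/def2-TZVP by 0.2 kcal/mol; this step is one of the 193 steps counted.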